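`O=[c:5]1[o:8][n:2][c:1](-[c:6]2ccc(-c3ccccc3)nc2)[o:7]1`

C6-N2 forms, and C6-C1, N2-O8 and C5-O7 break. C1-O7 rises to a double bond in the new isocyanate, and O8-C5 rises to a double bond in carbon dioxide. For the phenyl member the whole change is `O=[c:5]1[o:8][n:2][c:1](-[c:6]2ccc(-c3ccccc3)nc2)[o:7]1>>O=[C:5]=[O:8].c1ccc(-c2cc[c:6]([N:2]=[C:1]=[O:7])cn2)cc1`. Every reactant here carries the same five-membered ring, with two oxygens, one nitrogen and two carbons, on a pyridine. The pyridine carbon that holds this ring is C6, and it ends up on N2.

What differs from reactant to reactant is one group on the pyridine. It stands on the ring carbon next to the pyridine nitrogen, three bonds from C6, and it is bonded to no reacting atom. Six members put a benzene ring there: the phenyl compound `O=c1onc(-c2ccc(-c3ccccc3)nc2)o1`, and the 4-bromophenyl, 2-fluorophenyl, 3-methoxyphenyl, 3-nitrophenyl and 4-nitrophenyl members. The 3-furyl member `O=c1onc(-c2ccc(-c3ccoc3)nc2)o1` puts a five-membered ring with an oxygen in it at that spot. Three members are joined through a saturated carbon: cyclobutyl `O=c1onc(-c2ccc(C3CCC3)nc2)o1`, isobutyl `CC(C)Cc1ccc(-c2noc(=O)o2)cn1` and acetoxymethyl `CC(=O)OCc1ccc(-c2noc(=O)o2)cn1`. The ethoxycarbonyl member `CCOC(=O)c1ccc(-c2noc(=O)o2)cn1` is joined through a carbonyl carbon, and the trimethylsiloxy member `C[Si](C)(C)Oc1ccc(-c2noc(=O)o2)cn1` through an oxygen.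

If I had to choose among these reactants, does that group change the height of the climb at all? And does anything else in the reaction move along with it?

One note before any energy: what follows is electronic energy at ωB97M-V/def2-TZVP on geometries from B3LYP-D3(BJ)/def2-SVP in the gas phase wherever nothing else is named, with each barrier counted from the reactant at its lowest located minimum. Across the twelve reactants, in rising order of the barrier in electronic energy above the reactant at its lowest located minimum at ωB97M-V/def2-TZVP//B3LYP-D3(BJ)/def2-SVP in the gas phase: the trimethylsiloxy member, 44.4 kcal/mol, and the isobutyl member, 44.5 kcal/mol, and the 3-furyl member, 44.6 kcal/mol, and the 3-nitrophenyl member, 44.6 kcal/mol, and the 2-fluorophenyl member, 44.7 kcal/mol, and the acetoxymethyl member, 44.7 kcal/mol, and the ethoxycarbonyl member, 44.7 kcal/mol, and the 4-nitrophenyl member, 44.8 kcal/mol, and the cyclobutyl member, 44.9 kcal/mol, and the phenyl member, 44.9 kcal/mol, and the 4-bromophenyl member, 45.0 kcal/mol, and the 3-methoxyphenyl member, 45.3 kcal/mol, about the same. The spread comes to a range of 0.9 kcal/mol between the lowest and the highest value of the barrier in electronic energy above the reactant at its lowest located minimum at ωB97M-V/def2-TZVP//B3LYP-D3(BJ)/def2-SVP in the gas phase in the series. Beside it stands a range of 1.2 kcal/mol between the lowest and the highest value of the barrier in electronic energy above the reactant at its lowest located minimum at B3LYP-D3(BJ)/def2-SVP in the gas phase in the series.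

Does the reaction energy go along with the barrier? Four members with quite different groups make a start. The loss of carbon dioxide comes with a reaction energy of -36.2 kcal/mol in electronic energy between the separate, relaxed molecules of the two sides at ωB97M-V/def2-TZVP//B3LYP-D3(BJ)/def2-SVP in the gas phase for the trimethylsiloxy member. The calculation also has a reaction energy of -38.1 kcal/mol in electronic energy between the separate, relaxed molecules of the two sides at ωB97M-V/def2-TZVP//B3LYP-D3(BJ)/def2-SVP in the gas phase for the phenyl member. Next comes a reaction energy of -39.1 kcal/mol in electronic energy between the separate, relaxed molecules of the two sides at ωB97M-V/def2-TZVP//B3LYP-D3(BJ)/def2-SVP in the gas phase for the 4-nitrophenyl member. Then comes a reaction energy of -39.6 kcal/mol in electronic energy between the separate, relaxed molecules of the two sides at ωB97M-V/def2-TZVP//B3LYP-D3(BJ)/def2-SVP in the gas phase for the ethoxycarbonyl member. Across the series the barrier in electronic energy above the reactant at its lowest located minimum at ωB97M-V/def2-TZVP//B3LYP-D3(BJ)/def2-SVP in the gas phase shows no usable straight-line relation with the reaction energy in electronic energy between the separate, relaxed molecules of the two sides at ωB97M-V/def2-TZVP//B3LYP-D3(BJ)/def2-SVP in the gas phase.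

Now the transition state itself, with one note on terms: charges are IAO charges and bond orders are Wiberg bond orders in the IAO basis, at B3LYP-D3(BJ)/def2-SVP. Where does it stand between reactant and products? The transition state is central in all twelve members. Take the phenyl member again. The four bonds that form or break stand at 2.14 Å for C6-N2 and 1.52 Å for C6-C1 and 1.93 Å for N2-O8 and 2.10 Å for C5-O7 at the transition state of the phenyl member. How do they compare with one another? At the transition state of the phenyl member, C6-N2 is less advanced than N2-O8, and at the transition state of the phenyl member, C5-O7 is further along than C6-C1.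

Then comes the carbon that moves, C6, with its old and its new bond. At the transition state of the trimethylsiloxy member, C6-C1 and C6-N2 are about equally far along, and at the transition state of the 3-furyl member, C6-C1 and C6-N2 are about equally far along.

Which distance at the transition state differs from one group to another? A good one to check is C5-O7, the bond that frees the carbon dioxide. The optimised structures have a C5-O7 distance of 2.06 Å at the transition state of the trimethylsiloxy member, a C5-O7 distance of 2.17 Å at the transition state of the 4-nitrophenyl member and a C5-O7 distance of 2.20 Å at the transition state of the ethoxycarbonyl member.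

And what about the charge on the carbon that moves? Three members with three different kinds of group are enough to look at. The calculation places a charge of -0.05 e on C6 at the transition state of the trimethylsiloxy member, a charge of -0.03 e on C6 at the transition state of the phenyl member and a charge of -0.02 e on C6 at the transition state of the ethoxycarbonyl member.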